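A: What can be said about this barrier before anything is computed for this molecule?

B: Start from the drawing. What is the reactant?

A: It is `[H]/N=C([N:6]=C)\[C:4](C)=[CH:1]/C`, an open chain. C4 carries a methyl group and is drawn with a double bond to C1, which carries a hydrogen and a methyl group of its own. C4 is also joined to the imine carbon, and that carbon holds N6, which is drawn with a double bond to a terminal methylene group.

B: And the product?

A: It is `[H]/N=C1/[N+:6](=C)[C@@H:1](C)[C-:4]1C`. C1-N6 forms. C1, C4, the imine carbon and N6 are then linked in a circle, so a four-membered ring closes. C4-C1 drops to a single bond. As drawn, N6 bears a positive formal charge and C4 a negative one, while the methylene group stays on N6 and the imine nitrogen keeps its hydrogen.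

B: So one bond is made, and formal charges appear that the open chain does not have. What is the shape at the saddle point?

A: The reacting atoms form a ring of four atoms there.

B: Before the energies, state the convention.

A: Here it is: unless something else is named, an energy here is an electronic energy at ωB97M-V/def2-TZVP on geometries from B3LYP-D3(BJ)/def2-SVP in the gas phase, and a barrier is counted from the minimum at the reactant end of the path.

B: How high is the climb for this molecule itself?

A: The calculation finds a barrier of 53.1 kcal/mol in electronic energy above the minimum at the reactant end of the path at ωB97M-V/def2-TZVP//B3LYP-D3(BJ)/def2-SVP in the gas phase.

B: And where does the ring end up relative to the chain?

A: The path ends with a reaction energy of 36.8 kcal/mol in electronic energy between the minima at the two ends of the path at ωB97M-V/def2-TZVP//B3LYP-D3(BJ)/def2-SVP in the gas phase. On the position along the path, the saddle point is central.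

B: Now back to the opening question. Which relatives does this step have, and what binds them?

A: The calculations were sorted beforehand.

What makes these reactions one class: C1-N6 forms, and C4-C1 changes its bond order; one reactant molecule; the RGD1 data set, computed anew at B3LYP-D3(BJ)/def2-SVP. Nothing else is shared by rule.

The numbers of the class are counted over 33 of the reactions of this class from the RGD1 data set that we have computed anew, drawn by lot, each with a path of our own that joins its two ends.

B: Where do their barriers lie?

A: The anchor is a median barrier of the class of 62.9 kcal/mol in electronic energy above the minimum at the reactant end of the path. The spread is marked by a 10th-percentile barrier of the class of 50.2 kcal/mol and a 90th-percentile barrier of the class of 87.7 kcal/mol.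

B: And their reaction energies?

A: The count yields a median reaction energy of the class of 52.7 kcal/mol in electronic energy.

B: How does the card do when this molecule is withheld from it?

A: For this step, the class card's estimate of 64.0 kcal/mol for the barrier in electronic energy above the minimum at the reactant end of the path at ωB97M-V/def2-TZVP//B3LYP-D3(BJ)/def2-SVP in the gas phase, made without this reaction, came out 10.9 kcal/mol too high.

B: What is the card's record over its own set?

A: The test gives a mean absolute error of 12.5 kcal/mol for the card's own estimate of the barrier in electronic energy (the median of the other members), each member left out in turn.

B: Turn to the geometry. How long is the closing bond at the saddle points of the set?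

A: There one finds a median C1-N6 length of 1.84 Å at the transition states of the class and a 90th-percentile C1-N6 length of 1.94 Å.

B: And the estimate for our case, beside the optimised structure?

A: On that bond, the class card's estimate of 1.84 Å for C1-N6 at the transition state, made without this reaction, came out 0.03 Å too short; the optimised saddle point has C1-N6 measuring 1.87 Å at the transition state.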